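Which bonds have to be made and broken between the labelled atoms of `CC(=O)[N-:2][N+:7](C)=[CH2:3].C[C:5]#[C:4]Br>>CC(=O)[N:2]1[N:7](C)[CH2:3][C:5](C)=[C:4]1Br`, and where does this step stand in its class?

As drawn, from left to right, this step is a 1,3-dipolar cycloaddition of an azomethine imine to an alkyne.

Two bonds form: C3-C5 joins the methylene carbon of the azomethine imine to one alkyne carbon, and N2-C4 joins its anionic nitrogen to the other. No drawn bond breaks outright. C3-N7 drops to a single bond, and C5-C4, a triple bond in the alkyne, is a double bond in the product.

The azomethine imine `[CH2:3]=[N+:7](C)[N-:2]C(C)=O` is a chain of three atoms, N2, N7 and C3. N2 carries the formal negative charge and an acetyl group; N7 carries the formal positive charge and a methyl group; C3 is a methylene carbon with two hydrogens. In the alkyne `C[C:5]#[C:4]Br`, C4 bears a bromine atom and C5 a methyl group. The product `CC(=O)[N:2]1[C:4](Br)=[C:5](C)[CH2:3][N:7]1C` has no formal charges and is a ring of five atoms: N2, N7, C3, C5 and C4.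

A reaction energy is the difference between the separate, relaxed molecules of the two sides; the energies are electronic, in the gas phase; one set of geometries, optimised at B3LYP-D3(BJ)/def2-SVP, serves both levels.

At M06-2X/def2-TZVP this step's reaction energy is -59.1 kcal/mol; at ωB97M-V/def2-TZVP it is -63.4 kcal/mol; that is a shift of -4.3 kcal/mol.

In this class, with 137 steps counted, the shift has its median at -3.2 kcal/mol; -4.0 kcal/mol to -2.5 kcal/mol holds eight of ten; this step, one of those counted, lies under that span.

For a further step of this class, take 3.2 kcal/mol off its reaction energy at M06-2X/def2-TZVP to estimate the one at ωB97M-V/def2-TZVP, usually to within 0.8 kcal/mol, that span's farthest reach from its median; the margin tells how well the one level can stand in for the other in this class, not how accurate either is.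

For this step the rule yields -59.1 kcal/mol less 3.2 kcal/mol, that is -62.3 kcal/mol; the value computed at ωB97M-V/def2-TZVP is -63.4 kcal/mol, 1.1 kcal/mol away, outside the margin.

How often such an estimate holds was counted on some computed cases of the class; for further cases it may hold less often.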